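The ring of atoms in which the bonds change is the carbon ring of the reactant in `C[C:3]1=[CH:2][C:7](=O)[C:5]1(O)O>>C[C:3]([CH:2]=[C:7]=O)=[C:5](O)O`. A class here gathers steps in which the same bonds change; in this step a carbon-carbon bond breaks, two carbon-carbon single bonds become double bonds and a carbon-carbon double bond becomes a single bond; its fellow members are steps that start from one molecule, from a public data set, recomputed here. Of a structure only the changing bonds, and which of them have an atom in common, decide on membership; 10 non-hydrogen atoms is the largest member's size. The reactant is a cyclobutenone, a single molecule whose four-membered carbon ring is made of C2, C3, C5 and C7. C3 carries a methyl group and is joined by the ring double bond to C2, which bears one hydrogen. C7 is the ring carbonyl carbon, with a double bond to its oxygen. C5 lies between C3 and C7, has four single bonds and carries two hydroxy groups, so this ring carbon holds both oxygens of a geminal diol. The step opens the ring at C5-C7, the one bond that breaks. C5-C3 rises to a double bond. C3-C2 drops to a single bond. C7-C2 rises to a double bond. At the saddle point the reacting atoms C2, C3, C5 and C7 form a ring of four atoms. The product is an open chain: C7 is now a ketene carbon at the end of the chain, doubly bonded to both C2 and its oxygen, and C5 is now an alkene carbon bearing two hydroxy groups. One level throughout, B3LYP-D3(BJ)/def2-SVP, geometries and harmonic frequencies included; 298.15 K, an ideal gas at 1 atm; in this class one molecule passes through the saddle point; each barrier is taken from the minimum at the reactant end of the path. Zero-point energy, thermal enthalpy and entropy all change on the way up; the first two changes, and minus the temperature times the third, make the electronic barrier a free energy of activation. For this step the calculation gives 29.4 kcal/mol in electronic energy and 28.4 kcal/mol in free energy: its correction is -1.0 kcal/mol. 35 steps counted for the class: a median correction of -1.6 kcal/mol, four in five between -2.6 kcal/mol and -1.0 kcal/mol; this step's correction lies at the upper end of that range. With only the electronic barrier of a further step in hand: take off 1.6 kcal/mol, keep 1.0 kcal/mol as margin; at least four of five counted steps lay inside. Tried on this step: 29.4 kcal/mol with 1.6 kcal/mol taken off comes to 27.8 kcal/mol; the calculation gives 28.4 kcal/mol: 0.6 kcal/mol off, inside the margin.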